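`C[C:2]1(C)[C:7](=O)[O:8][C@H:5]1c1ncco1>>C[C:2](C)=[CH:5]c1ncco1.O=[C:7]=[O:8]`

`C[C:2]1(C)[C:7](=O)[O:8][C@@H:5]1c1ccoc1>>C[C:2](C)=[CH:5]c1ccoc1.O=[C:7]=[O:8]`

One class holds both reactions shown: taken from left to right as drawn, either one is a loss of carbon dioxide from a beta-lactone ([2+2] cycloreversion to an alkene).

The oxazol-2-yl member and the 3-furyl member share one four-membered ring on the left-hand side, closed by C2, C7, O8 and C5. C2 carries two methyl groups, C7 carries a carbonyl oxygen outside the ring, and C5 carries one hydrogen and the varied group. On the right-hand side of each reaction stand two separate molecules: carbon dioxide, made up of C7, O8 and the former carbonyl oxygen, and an alkene, made up of C2, C5 and the groups on these atoms. The bonds C2-C7 and C5-O8 are gone from the right-hand side, and the four-membered ring with them. C2-C5 rises to a double bond, and O8-C7 rises to a double bond. The one group that is changed stands on C5, an atom whose bonds change. In the oxazol-2-yl member it is a five-membered ring containing a nitrogen and an oxygen, bonded to C5 through the carbon between those two atoms. In the 3-furyl member it is a five-membered ring containing one oxygen, bonded to C5 through a carbon one atom removed from that oxygen. On the left-hand side this group is a substituent of the four-membered ring; on the right-hand side it is a substituent of the new double bond.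

Lower means further towards the negative; at 1.0 kcal/mol or less apart, two reaction energies are too close to call; what is compared throughout is the reaction energy at B3LYP-D3(BJ)/def2-SVP in the gas phase; the same structures, optimised at B3LYP-D3(BJ)/def2-SVP, are used for both kinds of energy, and the harmonic frequencies come from that level; a reaction energy is, for both members, the difference between the separate, relaxed molecules of the two sides, left-hand side subtracted from right-hand side; the conditions behind a free energy are an ideal gas at 1 atm for each molecule, and 298.15 K; one molecule ends as two in both reactions: translation and rotation are gained at the cost of vibration, a gain of entropy that the free energy counts and the electronic energy does not.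

In electronic energy the reaction energy of the oxazol-2-yl member is -17.0 kcal/mol and that of the 3-furyl member -11.6 kcal/mol; the oxazol-2-yl member's reaction energy is the lower of the two, by 5.4 kcal/mol.

The reaction energies in free energy are -30.9 kcal/mol (the oxazol-2-yl member) and -25.7 kcal/mol (the 3-furyl member), so that the oxazol-2-yl member lies 5.2 kcal/mol lower.

The 3-furyl member's reaction energy less the oxazol-2-yl member's equals the energy of an exchange on paper, in which the 3-furyl member's reaction runs forwards and the oxazol-2-yl member's backwards.

As the kind of energy changes, the oxazol-2-yl member's reaction energy shifts by -13.9 kcal/mol, the 3-furyl member's by -14.1 kcal/mol: the difference goes from +5.4 kcal/mol to +5.2 kcal/mol, a change of 0.2 kcal/mol.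

For 196 counted pairs from 106 reactions of the class, one reaction energy shifts by 13.7 kcal/mol and a pair's difference by 0.4 kcal/mol (median sizes); in eight pairs out of ten the difference changes by 0.7 kcal/mol at most; a lower member can be named in electronic energy in 140 pairs: in free energy the same member is lower in 133, the other in none, and the call is too close in 7; the pairs counted for the class include this pair.

On a further pair from this class, estimate the difference in free energy by the one in electronic energy; eight times out of ten the two lie within 0.7 kcal/mol; the lower member stays the lower in 133 of 140 pairs that can be ranked; one reaction energy alone shifts by 13.7 kcal/mol in the median, at least double the 0.4 kcal/mol of a difference; what is measured is the change of the kind of energy, not the error of the harmonic treatment.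

Held against that rule, this pair's difference changes by 0.2 kcal/mol, within the rule's 0.7 kcal/mol; the oxazol-2-yl member stays the lower member, in electronic energy and in free energy.

How often such an estimate holds was counted on some computed cases of the class; for further cases it may hold less often.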